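`C[C-:5]=[N+:1]=[N:6][OH:3]>>C/[CH:5]=[N:1]/[N:6]=[O:3]`

As drawn, the reactant is a chain: a methyl group, a carbon with a formal negative charge, a nitrogen with a formal positive charge, a second nitrogen and a hydroxyl group. The product is a chain with a carbon-nitrogen double bond and a nitroso end. A hydrogen changes place: C5-H3 forms and O3-H3 breaks.

In e, and in the order reactant end of the path, transition state, product end, the named atoms bear these IAO charges, at B3LYP-D3(BJ)/def2-SVP: C5 -0.05, -0.03, 0.06; H3 0.33, 0.24, 0.12; O3 -0.39, -0.28, -0.26; N6 -0.03, 0.12, 0.17; N1 0.07, -0.13, -0.15.

N1 is the central nitrogen, drawn with the formal positive charge in the reactant and placed between carbon C5 and nitrogen N6. In the calculation, the largest shift toward negative charge among the named atoms on the way to the transition state is N1's: 0.20 e.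

N6 is the nitrogen that carries the hydroxyl oxygen O3 in the reactant and the nitroso oxygen in the product. The computed charges show that among the named atoms N6 has become more positive by 0.15 e on the way to the transition state, more than any other.

Of the whole shift in charge on the named atoms the larger part lies before the transition state.

Again reactant end, transition state, product end of the path: the Wiberg orders (IAO basis, at B3LYP-D3(BJ)/def2-SVP) of the bonds that change: C5-H3 0.01, 0.33, 0.92; O3-H3 0.85, 0.57, 0.01; N6-O3 1.00, 1.35, 1.84; N6-N1 1.58, 1.47, 1.15.

In the mode that belongs to the single imaginary frequency of 1109i cm-1 at the transition state, C5-H3 has the largest share of the stretching of the two forming and breaking bonds: 59%.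

Two of the changing bonds end at N6, one to oxygen O3 and one to nitrogen N1. Added up over the changing bonds that end at one atom, the Wiberg orders at the reactant end of the path, at the transition state and at the product end come to: N6 (N6-O3 and N6-N1): 2.58, 2.82, 2.99, at the transition state neither lowest nor highest by as much as 0.10.

For the passage of hydrogen H3 from the hydroxyl oxygen to the carbon next to the methyl group, the calculation gives a barrier in electronic energy above the minimum at the reactant end of the path at ωB97M-V/def2-TZVP//B3LYP-D3(BJ)/def2-SVP in the gas phase that comes to 19.2 kcal/mol.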